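On seeing `[CH3:8][C@H:6]1[NH:7]C[C:4]1=O` beside `[CH3:8][NH+:7]1[CH:6]=[C:4]([O-])C1`, the forecaster thought of a shift of the methyl group from a ring carbon to the ring nitrogen next to it. What I can read off the drawings myself: the ring has four atoms on both sides, the reactant is drawn neutral, and the product carries a formal positive charge on N7 and a formal negative charge on the oxygen attached to C4. With labels the step is `O=[C:4]1C[NH:7][C@@H:6]1[CH3:8]>>[O-][C:4]1=[CH:6][NH+:7]([CH3:8])C1`. C8-C6 breaks. C8-N7 forms. In the drawings C6-C4 rises to a double bond, and the bond from C4 to oxygen drops to a single bond. C8, C6 and N7 make up a ring of three atoms at the saddle point.

The forecaster reasoned that the methyl group would leave as a cation-like fragment and be taken up by the lone pair on nitrogen. It reasoned that the electron pair left on carbon would be pushed toward the carbonyl group. The forecaster argued that a nitrogen with a lone pair and no empty orbital should offer nothing to ease the migration, and that charge separation should build up at the transition state. The forecaster concluded that the barrier should be very costly for a neutral closed-shell molecule. The forecaster judged that the charge-separated product should lie above the neutral reactant with no solvent around. From that the forecaster inferred that the transition state should be late. For the geometry, the forecaster pictured the methyl carbon bridging the two ring atoms, and it expected both changing bonds to be stretched to nearly equal lengths.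

Now the geometry from the calculation. The breaking bond is C8-C6 at 1.51 Å in the reactant as the data set optimised it. The new bond is C8-N7 at 1.47 Å in the product as the data set optimised it. The calculation gives 1.82 Å for C8-N7 and 1.99 Å for C8-C6 at the transition state.

How far has each bond changed? A note on terms: by bond order is meant the Wiberg bond order in the IAO basis, by charge the IAO charge, at B3LYP-D3(BJ)/def2-SVP on the data set's geometries. The calculation gives C8-N7 with a bond order of 0.48 at the transition state and C8-C6 with a bond order of 0.43. In shares of the change, C8-N7 has made 49% of its change in bond order, and C8-C6 has made 59% of its change in bond order. For the pair, the two forming and breaking bonds have made 54% of their change in bond order on average. The ring bond next to the carbonyl carbon comes out as C6-C4 with a bond order of 1.25.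

Charges, to set the two pictures side by side. The calculation puts -0.43 e on N7 in the reactant as the data set optimised it, -0.39 e on C8 and -0.05 e on C6. At the saddle point it puts -0.27 e on N7 at the transition state, -0.22 e on C8 and -0.26 e on C6.

Then the energies. Convention for these notes: energies are given in electronic energy at ωB97X-D3/def2-TZVP in the gas phase, unless something else is named, and a barrier is counted from the reactant as the data set optimised it. The energies at ωB97X-D3/def2-TZVP are those of the data set of Grambow, Pattanaik and Green; the set checked that the motion of the imaginary mode fits the bonds that change and reports no path followed down from the saddle point; bond orders, charges and any energy named at B3LYP-D3(BJ)/def2-SVP are ours, on the data set's geometries. The calculation gives a barrier of 103.8 kcal/mol in electronic energy at ωB97X-D3/def2-TZVP in the gas phase (above the reactant as the data set optimised it). As a cross-check on the same geometries, it gives a barrier of 99.3 kcal/mol in electronic energy at B3LYP-D3(BJ)/def2-SVP//ωB97X-D3/def2-TZVP in the gas phase (above the reactant as the data set optimised it). Between the two sides the calculation gives a reaction energy of 34.8 kcal/mol in electronic energy at ωB97X-D3/def2-TZVP in the gas phase (between the two sides as the data set optimised them). For the way back it gives a 69.0 kcal/mol reverse barrier in electronic energy at ωB97X-D3/def2-TZVP in the gas phase (above the product as the data set optimised it).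

Verdicts, guess by guess. On the height: the blind forecast of 65.0 kcal/mol for the barrier in electronic energy at ωB97X-D3/def2-TZVP in the gas phase (above the reactant as the data set optimised it) came out 38.8 kcal/mol too low. On where the saddle point stands: the blind forecast that the transition state would be late does not hold: the transition state is central. On the new bond: the blind forecast of 2.00 Å for C8-N7 at the transition state came out 0.18 Å too long. On the breaking bond: the forecast of 2.05 Å for C8-C6 came out 0.06 Å too long, which counts as a hit.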